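`[H]/[N:6]=[C:4](/[CH:8]=[CH:9]/C)[N:3](N)N`

As drawn, C4 of the reactant has three neighbours: N6, joined by a double bond and bearing one hydrogen; N3, which bears two amino groups; and C8, one end of a carbon-carbon double bond, with one hydrogen on C8 and a methyl group and one hydrogen on C9 at the other end: `[H]/[N:6]=[C:4](/[CH:8]=[CH:9]/C)[N:3](N)N>>C[CH:9]([CH:8]=[C:4]=[NH:6])[N:3](N)N`. The steps of one class all share one pattern of changing bonds between the same elements; in this step a carbon-nitrogen bond forms, a carbon-nitrogen bond breaks, a carbon-carbon single bond becomes a double bond and a carbon-carbon double bond becomes a single bond; the members are steps that start from one molecule, taken from two public data sets and computed anew. For the class it counts which bonds change and which of them share an atom, nothing else in the molecule; no member has more than 9 non-hydrogen atoms. Both molecules are open chains, and neither carries a formal charge. In this step the carbon-nitrogen bond that breaks is N3-C4, and the one that forms is N3-C9. C4 and C9 are both bonded to C8, so N3, with its two amino groups, passes to the carbon two bonds away along the chain. C8-C9 drops to a single bond, and C4-C8 rises to a double bond. At the saddle point N3, C4, C8 and C9 form a four-membered ring, and N6 lies outside it. New in the product `C[CH:9]([CH:8]=[C:4]=[NH:6])[N:3](N)N` are two adjacent double bonds, from C8 to C4 and from C4 to N6, with C4 bearing those two neighbours and nothing else; C9 now bears N3, the methyl group, one hydrogen and C8. One level throughout, B3LYP-D3(BJ)/def2-SVP, gas phase, geometries and harmonic frequencies included; in this class one molecule passes through the saddle point; each barrier is taken from the minimum at the reactant end of the path. At absolute zero the vibrations still hold energy, the zero-point energy; its change up to the saddle point corrects the electronic barrier. For this step the calculation gives 53.0 kcal/mol in electronic energy and 51.3 kcal/mol with zero-point energy: its correction is -1.7 kcal/mol. 165 of this class's steps give a median correction of -1.8 kcal/mol; their middle four fifths span -2.9 kcal/mol to -1.1 kcal/mol; the step told here lies inside that range. Taking 1.8 kcal/mol off the electronic barrier of each of these steps gave the one with zero-point energy to within 1.1 kcal/mol in at least four cases in five: the margin to keep. Here: 51.2 kcal/mol with the median correction, 51.3 kcal/mol by the calculation: 0.1 kcal/mol apart, inside the margin.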